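I read the drawing first. The isopropyl member starts from `CC(C)/[CH:6]=[S+:4]/[O-:7]` and `C[C:8]#[C:3]C(F)F`. The 4-chlorophenyl member starts from `[O-:7]/[S+:4]=[CH:6]/c1ccc(Cl)cc1` and that alkyne. C6 carries the varied group and is doubly bonded to S4, which carries O7. On the alkyne, C3 holds the difluoromethyl group and C8 holds a methyl group. I write out one member in full: `CC(C)/[CH:6]=[S+:4]/[O-:7].C[C:8]#[C:3]C(F)F>>CC(C)[C@H:6]1[S:4][O:7][C:8](C)=[C:3]1C(F)F`. C6-C3 forms and O7-C8 forms. C6-S4 drops to a single bond, and C3-C8 drops from a triple to a double bond. The product ring holds five atoms: C6, S4, O7, C8 and C3. The change stands directly on an atom that gains a bond.

The forecaster reasoned that the aryl ring would be conjugated with the carbon-sulfur double bond. It mistakenly thought this would lower the filled orbital of the dipole, whereas such conjugation raises the highest filled orbital. It expected part of that conjugation to be lost at C6 on the way to the transition state. Taking that orbital to be lowered already, it argued that the chlorine would make the dipole even less nucleophilic toward the alkyne. The forecaster reasoned that the isopropyl group would raise that filled orbital and improve the match with the empty orbital of the alkyne. It concluded that the isopropyl member would have the lower barrier, and it expected a real gap.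

The level is ωB97M-V/def2-TZVP//B3LYP-D3(BJ)/def2-SVP in the gas phase and the energies are given in electronic energy, unless something else is named; a barrier is counted from the complex of the two partners. On the direction of the effect, the blind forecast that the isopropyl member would have the lower barrier does not hold: the barrier in electronic energy above the complex of the two partners at ωB97M-V/def2-TZVP//B3LYP-D3(BJ)/def2-SVP in the gas phase for the 4-chlorophenyl member, 21.4 kcal/mol, is lower than that for the isopropyl member, 24.4 kcal/mol. The blind forecast of 1.5 kcal/mol for the gap by which the isopropyl member would lie below the other, both barriers taken in electronic energy above the complex of the two partners at ωB97M-V/def2-TZVP//B3LYP-D3(BJ)/def2-SVP in the gas phase, came out 4.5 kcal/mol too large.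

I set the two members side by side now. In the calculation, the barrier in electronic energy above the complex of the two partners at ωB97M-V/def2-TZVP//B3LYP-D3(BJ)/def2-SVP in the gas phase of the 4-chlorophenyl member lies 3.0 kcal/mol below that of the isopropyl member.

Next I go to the transition states. The new bond on the changed atom is C6-C3. The other new bond is O7-C8. I need the yardstick for these bonds. By bond order is meant the Wiberg bond order in the IAO basis, by charge the IAO charge, at B3LYP-D3(BJ)/def2-SVP. I compare each member's saddle point with the other's. The two members are about the same in the mean share of their change in bond order that the two forming bonds have made, the charge on C6, the charge on O7, the charge on C3, the charge on C8 and the synchronicity, all at the transition state. I place the saddle point on the path as well. In the optimised structures, the transition state is early in both members.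

Now I go to the end of the path. The reaction energy in electronic energy between the minima at the two ends of the path at ωB97M-V/def2-TZVP//B3LYP-D3(BJ)/def2-SVP in the gas phase for the isopropyl member, -50.3 kcal/mol, and that for the 4-chlorophenyl member, -50.1 kcal/mol, are about the same.

One check remains: the barriers at the level of the geometries. The isopropyl member has a barrier for the isopropyl member of 18.8 kcal/mol in electronic energy above the complex of the two partners at B3LYP-D3(BJ)/def2-SVP in the gas phase. Beside it the calculation sets a barrier for the 4-chlorophenyl member of 16.1 kcal/mol in electronic energy above the complex of the two partners at B3LYP-D3(BJ)/def2-SVP in the gas phase.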